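Start with what hangs on the reacting atoms in this drawing: `C[C:2]#[N+:9][N-:3]/[C:8](C)=[N:7]/c1ccc([N+](=O)[O-])cc1>>C[c:2]1[n:9][n:3][c:8](C)[n:7]1-c1ccc([N+](=O)[O-])cc1`. C2, at one end of the open chain, carries a methyl group. N7, at the other end, carries the nitrophenyl ring. C8, next to N7, carries the second methyl group, and N3 joins C8 to N9, which sits on C2. As drawn, N9 has a positive formal charge and N3 a negative one. Bring C2 and N7 together and the chain closes on itself: C2-N7 is the one new bond. The product as drawn has a five-membered ring with three nitrogens, the nitrophenyl ring on one of them and a methyl group on each ring carbon.

The step drawn here, read from left to right, is a ring closure of an N-imidoyl nitrile imine to a 4H-1,2,4-triazole.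

As someone planning this closure, I want two things from the calculation. How high is the barrier to that new bond? And how far does the number differ from one level of theory to another? The saddle point and the minima on both sides were optimised at B3LYP-D3(BJ)/def2-SVP, and B3LYP/6-31G(d) and ωB97X-D/def2-TZVP are single points on those geometries.

For the numbers, what follows is electronic energy at B3LYP-D3(BJ)/def2-SVP in the gas phase wherever nothing else is named, with each barrier counted from the minimum at the reactant end of the path. In the calculation, closing C2-N7 meets a barrier in electronic energy above the minimum at the reactant end of the path at B3LYP-D3(BJ)/def2-SVP in the gas phase that comes to 5.8 kcal/mol. Next in the series, the closure meets a barrier in electronic energy above the minimum at the reactant end of the path at B3LYP/6-31G(d)//B3LYP-D3(BJ)/def2-SVP in the gas phase that comes to 6.1 kcal/mol. The last level in the series leaves the closure with a barrier in electronic energy above the minimum at the reactant end of the path at ωB97X-D/def2-TZVP//B3LYP-D3(BJ)/def2-SVP in the gas phase that comes to 5.9 kcal/mol.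

What separates the open chain from the finished ring? The calculation has a reaction energy in electronic energy between the minima at the two ends of the path at B3LYP-D3(BJ)/def2-SVP in the gas phase that comes to -46.8 kcal/mol. Next in the series stands a reaction energy in electronic energy between the minima at the two ends of the path at B3LYP/6-31G(d)//B3LYP-D3(BJ)/def2-SVP in the gas phase that comes to -46.4 kcal/mol. The series closes with a reaction energy in electronic energy between the minima at the two ends of the path at ωB97X-D/def2-TZVP//B3LYP-D3(BJ)/def2-SVP in the gas phase that comes to -52.6 kcal/mol.

Now back to the barrier, set against the level at which the geometries were found. Going from B3LYP-D3(BJ)/def2-SVP to B3LYP/6-31G(d)//B3LYP-D3(BJ)/def2-SVP, in electronic energy in the gas phase, moves the barrier, counted from the minimum at the reactant end of the path, by 0.3 kcal/mol, which counts as about the same. For the remaining level of the series, going from B3LYP-D3(BJ)/def2-SVP to ωB97X-D/def2-TZVP//B3LYP-D3(BJ)/def2-SVP, in electronic energy in the gas phase, moves the barrier, counted from the minimum at the reactant end of the path, by 0.1 kcal/mol, which counts as about the same.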